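Start with the drawn structure of the reactant, `C[c:9]1[c:4](N)[n:8][nH][cH:1]1`. It is a five-membered ring holding two neighbouring nitrogens and three carbons. C9 carries a methyl group, C4 next to it carries an amino group, and C1 on the other side of C9 carries only a hydrogen. N8 is the ring nitrogen with no hydrogen on it; it is bonded to C4 and to the second ring nitrogen, which bears a hydrogen and is in turn bonded to C1. So C1 and N8 are both neighbours of that one nitrogen and have no bond to each other.

The product is `C[C:9]1=[C:4](N)[N:8]2N[CH:1]21`. Here C1-N8 forms, and this new bond cuts across the old ring. C1, N8 and the nitrogen between them now make a small ring of three atoms, and C1, C9, C4 and N8 make a ring of four, the two sharing the new bond. The drawing also moves the double bonds: C9-C1 drops to a single bond, C4-C9 rises to a double bond, and C4-N8 drops to a single bond. The methyl group and the amino group stay where they were, now on the two ends of the one remaining double bond. At the saddle point the reacting atoms C1 and N8 form a ring of three atoms with the bridging nitrogen.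

The saddle point and the minima on both sides of it were optimised at B3LYP-D3(BJ)/def2-SVP in the gas phase. Every other level named below is a single point on those geometries. Two questions are open for somebody who wants to quote a value for this ring contraction. How high is the climb from the reactant to the saddle point? And by how much does that value move when the level changes while the structures stay as they are?

One convention comes before any energy: what follows is electronic energy at B3LYP-D3(BJ)/def2-SVP in the gas phase wherever nothing else is named, with each barrier counted from the minimum at the reactant end of the path.

For the height of the climb, the calculation gives a value at each of the four levels: the barrier in electronic energy above the minimum at the reactant end of the path in the gas phase, always with the saddle point and the minima on both sides as optimised at B3LYP-D3(BJ)/def2-SVP, comes to 104.7 kcal/mol at B3LYP-D3(BJ)/def2-SVP, 103.8 kcal/mol at B3LYP/def2-SVP, 102.9 kcal/mol at M06-2X/def2-TZVP and 101.1 kcal/mol at ωB97M-V/def2-TZVP.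

The energy of the bicyclic product against the reactant is a separate matter. At the geometry's own level the calculation gives an 81.5 kcal/mol reaction energy in electronic energy between the minima at the two ends of the path at B3LYP-D3(BJ)/def2-SVP in the gas phase. The second level gives an 80.4 kcal/mol reaction energy in electronic energy between the minima at the two ends of the path at B3LYP/def2-SVP//B3LYP-D3(BJ)/def2-SVP in the gas phase. The third gives a 75.4 kcal/mol reaction energy in electronic energy between the minima at the two ends of the path at M06-2X/def2-TZVP//B3LYP-D3(BJ)/def2-SVP in the gas phase. The fourth gives a 75.6 kcal/mol reaction energy in electronic energy between the minima at the two ends of the path at ωB97M-V/def2-TZVP//B3LYP-D3(BJ)/def2-SVP in the gas phase.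

Now the shifts of the barrier against the geometry's own level, in the same order of levels. By the calculation, going from B3LYP-D3(BJ)/def2-SVP to B3LYP/def2-SVP//B3LYP-D3(BJ)/def2-SVP, in electronic energy in the gas phase, moves the barrier, counted from the minimum at the reactant end of the path, by 0.9 kcal/mol, which counts as about the same. By the same reckoning, going from B3LYP-D3(BJ)/def2-SVP to M06-2X/def2-TZVP//B3LYP-D3(BJ)/def2-SVP, in electronic energy in the gas phase, lowers the barrier, counted from the minimum at the reactant end of the path, by 1.8 kcal/mol. For the fourth level, going from B3LYP-D3(BJ)/def2-SVP to ωB97M-V/def2-TZVP//B3LYP-D3(BJ)/def2-SVP, in electronic energy in the gas phase, lowers the barrier, counted from the minimum at the reactant end of the path, by 3.6 kcal/mol.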